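`O=[c:8]1[o:7][c:3](-c2ccc(-c3ccco3)cc2)[n:4][s:2]1`

Two bonds have to break here, C3-O7 and S2-C8, and you can find both in the step as drawn: `O=[c:8]1[o:7][c:3](-c2ccc(-c3ccco3)cc2)[n:4][s:2]1>>O=[C:8]=[O:7].c1coc(-c2ccc([C:3]#[N+:4][S-:2])cc2)c1`. The step drawn here, read from left to right, is a loss of carbon dioxide from a 1,3,4-oxathiazol-2-one to a nitrile sulfide. What do you have on the left? One molecule, built round a five-membered ring of two carbons, an oxygen, a nitrogen and a sulfur. Walk round it by label: S2 is bonded to N4 and C8, O7 to C8 and C3, and C3 to N4. C8 also carries an unlabelled oxygen as a carbonyl group. What sits on C3? A benzene ring, and at the para position of that ring a furan, joined through the furan carbon next to the furan oxygen. And on the right? Two separate molecules. One is carbon dioxide, with C8 between O7 and the carbonyl oxygen. The other is the nitrile sulfide, where C3, N4 and S2 make an open chain with a formal positive charge on N4 and a formal negative charge on S2. With C3-O7 gone, O7 is bonded to C8 alone, and C8-O7 rises to a double bond. With S2-C8 gone, S2 is bonded to N4 alone, at the end of the chain. C3-N4 is drawn as a triple bond on the product side. What is new there? No two atoms become bonded that were unbonded in the ring. All energies are electronic energies in the gas phase; the geometries come from B3LYP-D3(BJ)/def2-SVP and stay the same at both levels; a reaction energy is the difference between the separate, relaxed molecules of the two sides. At B3LYP-D3(BJ)/def2-SVP this step's reaction energy is 14.4 kcal/mol; at ωB97M-V/def2-TZVP it is 21.8 kcal/mol: the reaction energy shifts by +7.4 kcal/mol. Among the 261 steps counted for this class, the median shift is +7.5 kcal/mol, with eight of ten between +6.1 kcal/mol and +9.0 kcal/mol; this step, one of those counted, lies inside that span. On a further step of the class, the class's rule gives its reaction energy at ωB97M-V/def2-TZVP as the one at B3LYP-D3(BJ)/def2-SVP plus 7.5 kcal/mol, allowing 1.5 kcal/mol, as far as that span reaches from the median; the margin tells how well the one level can stand in for the other in this class, not how accurate either is. This step by the rule: 14.4 kcal/mol plus 7.5 kcal/mol comes to 21.9 kcal/mol, against 21.8 kcal/mol at ωB97M-V/def2-TZVP, 0.1 kcal/mol away, inside the margin.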